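How high is the barrier of the step `c1(=O)n(CC=C)c(cc([nH]1)N([C:2](=[O:7])[O:6][C:8]([CH3:1])(C)C)c1cc(CC)c(cc1)C)=O>>CCc1c(C)ccc(c1)N([C:2]([OH:7])=[O:6])c1[nH]c(n(CC=C)c(c1)=O)=O.[CH2:1]=[C:8](C)C`, and how long are O7-H1 and C1-H1 at its transition state?

The forecaster was given the structures and the bonds that change, and it was given no number from the calculation. This is a loss of isobutene from a tert-butyl carbamate. In the reactant the carbonyl carbon C2 bears O7 as its double-bonded oxygen and O6 as its single-bonded oxygen. O6 joins C2 to the tertiary carbon C8, and C1 is one of the three methyl carbons on C8, with H1 among its hydrogens. C2 also stands on a nitrogen that carries two rings. Between reactant and products, O7-H1 forms, while O6-C8 and C1-H1 break. C2-O7 becomes a single bond, and both C2-O6 and C8-C1 rise to double bonds. The products are `O=c1[nH]c(cc(n1CC=C)=O)N(C(=O)O)c1cc(c(cc1)C)CC` and `C(C)(=C)C`.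

The forecaster reasoned that the tertiary centre at C8 would stabilise a positive charge there. It expected that separation of charge to get no support in the gas phase. The forecaster thought the two rings on the nitrogen would make O7 less basic and the departing carbamate a better leaving group. It expected these two effects to roughly cancel. The forecaster judged that the cyclic transition state would freeze a few rotors. It reasoned that the loosening of the breaking bond should offset much of that cost. It concluded that the free-energy barrier should lie close to the enthalpic one. The forecaster expected H1 to sit roughly equally between C1 and O7. It reasoned that the basic oxygen would pull H1 from a carbon turned acidic by cationic character at C8.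

Energies and coordinates were computed with a neural network potential, OrbMol v2. The potential imitates ωB97M-V with def2-TZVPD. Every electronic energy includes a correction from a small network trained on similar steps at the potential's target DFT level. Counting starts at the minimum on the reactant side, in gas-phase free energy (298 K and 1 atm, Grimme's treatment of low modes).

For the step as drawn, the computation gives a barrier that comes to 35.1 kcal/mol. The blind forecast of 36.0 kcal/mol for the barrier lies 0.9 kcal/mol over the calculated value. The two sides of the step differ by an energy of reaction of 9.5 kcal/mol between the path's two minima, where the products stay together as one complex. The barrier belongs to a single starting conformer.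

Now the geometry, beginning with the bond to the tertiary carbon. The reactant has an O6-C8 length of 1.47 Å at the path's reactant end, and the saddle point has O6-C8 measuring 2.24 Å at the saddle. The Wiberg bond orders were computed with GFN2-xTB. At the saddle point the optimised structure carries a bond order of 0.17 for O6-C8 at the saddle point and a bond order of 1.47 for C2-O6. Two further bonds between heavy atoms show a bond order of 1.38 for C2-O7 and a bond order of 1.37 for C8-C1.

Now H1 itself, first on the side of the oxygen. The product has O7-H1 measuring 0.98 Å at the path's end. The saddle point has a bond order of 0.26 for O7-H1 in the transition state and O7-H1 measuring 1.43 Å at the saddle point. The forecast of 1.30 Å for O7-H1 is 0.13 Å shorter than the calculated value.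

On the side of the carbon, the reactant has C1-H1 at 1.09 Å in the path's first minimum. The saddle point has a bond order of 0.55 for C1-H1 at the transition state and C1-H1 measuring 1.24 Å in the transition structure. The guess of 1.32 Å for C1-H1 is 0.08 Å longer than the calculated value. The correction enters the electronic energy only, and the thermal terms are the potential's own.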